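`[H]/N=[C:1]([N:6]=O)\[N:4]=[CH:9]/C`

Bonds C9-N6 and C1-N6: which has to be made and which has to be broken in `[H]/N=[C:1]([N:6]=O)\[N:4]=[CH:9]/C>>C[CH:9]([N:6]=O)[N:4]=[C:1]=N`? The steps classed with this one are steps that start from one molecule, taken from a public data set and computed anew; they share one pattern of bonds with it: a carbon-nitrogen bond forms, a carbon-nitrogen bond breaks, a carbon-nitrogen single bond becomes a double bond and a carbon-nitrogen double bond becomes a single bond. Membership goes by the changing bonds and by which of them share an atom, not by what else the molecule bears; the largest member has 10 non-hydrogen atoms.

What is the reactant? It is one open-chain molecule built around C1. C1 carries three nitrogens: a terminal nitrogen with one hydrogen, joined to C1 by a double bond, and N4 and N6, each joined to C1 by a single bond. N6 is the nitrogen of a nitroso group, with a double bond to its oxygen. N4 has a double bond to C9, and C9 bears one hydrogen and a methyl group.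

Which bonds change, and how? N6 changes its carbon partner: C1-N6 breaks and C9-N6 forms as a new bond. C9-N4 drops to a single bond, and C1-N4 rises to a double bond. At the saddle point the reacting atoms C1, N4, C9 and N6 form a ring of four atoms.

What is new in the product? C1 stands between two double bonds, one to N4 and one to the terminal nitrogen. C9 now bears the nitroso group.

Electronic energies in the gas phase, barriers from the minimum at the reactant end of the path; both levels on geometries from B3LYP-D3(BJ)/def2-SVP. The barrier of this step: 23.2 kcal/mol at B3LYP/def2-SVP; 23.0 kcal/mol at B3LYP-D3(BJ)/def2-SVP; the move, -0.2 kcal/mol. For that change the class's median is -0.7 kcal/mol over 116 steps computed alike; eight of ten lie between -2.3 kcal/mol and 0.0 kcal/mol; this step lies inside that span. The class's median move, -0.7 kcal/mol, is smaller than the allowance, so it is the allowance that counts; for a next step computed alike expect the barrier at B3LYP-D3(BJ)/def2-SVP within 1.6 kcal/mol of its barrier at B3LYP/def2-SVP plus the class's median: the sum lay that near in eight of ten or more of the steps counted. This step's own two misses: 0.2 kcal/mol with nothing added, 0.5 kcal/mol with the median added (22.5 kcal/mol against 23.0 kcal/mol); the second is within the allowance; here the barrier at B3LYP/def2-SVP taken as it is lies nearer than the sum. The 116 steps counted include this step. On the same geometries the more reliable ωB97M-V/def2-TZVP gives this step a barrier of 30.4 kcal/mol.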